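`[CoH:4]<-1(<-[C-]#[O+])(<-[CH2:5]=[CH:3]1OC(CC1C(c2ccccc2C(C=1O)=O)=O)=O)(<-[P:2](C)(C)c1ccccc1)<-[C-]#[O+]`

The hydride H4 and the side-on vinyl group C3-C5 sit next to cobalt Co4 in this step: `[CoH:4]<-1(<-[C-]#[O+])(<-[CH2:5]=[CH:3]1OC(CC1C(c2ccccc2C(C=1O)=O)=O)=O)(<-[P:2](C)(C)c1ccccc1)<-[C-]#[O+]>>[Co:4](<-[C-]#[O+])([C@@H:3](OC(CC1C(c2c(C(=O)C=1O)cccc2)=O)=O)[CH3:5])(<-[P:2](C)(c1ccccc1)C)<-[C-]#[O+]`. At the start Co4 holds dimethylphenylphosphine and two carbon monoxide ligands. The vinyl group belongs to an ester: C3 carries the ester oxygen, and C5 is the terminal methylene. On the acid side of that ester, a methylene link leads to a hydroxynaphthoquinone, a fused ring system with a benzene ring, ketone groups and an enol hydroxyl.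

The step is an insertion of an alkene into a cobalt-hydrogen bond that gives the branched alkyl. In the end drawing Co4 holds C3 by a single bond, C5 has become a methyl group, and C3 is a stereocentre bearing cobalt, the ester oxygen, that methyl group and one hydrogen. The phosphine, both carbonyls and the ester side chain appear on both sides of the step with their connections intact. C5-H4 forms while Co4-H4 and Co4-C5 turn into an agostic contact. The origin of the energies and coordinates is the neural network potential OrbMol v2; OrbMol v2 was fitted to ωB97M-V/def2-TZVPD, and a small network trained at this level on like steps corrected geometries and energies alike.

How does the alkene lie against the metal-hydride bond before anything moves? The alkene starts lined up with the bond from Co4 to H4. Where does the phosphine stand relative to the hydride, and does that relation survive the step? On Co4, P2 starts opposite H4, and at the end it stands beside H4. What becomes of H4 and C5 on the metal, given that the end drawing gives cobalt a bond to neither? At the end H4 and C5 are held by Co4 in an agostic contact, which the drawing does not show. Which spin state does cobalt take along the path? The complex was taken as a singlet throughout.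

How far has H4 travelled at the saddle point, and how firmly does the metal keep hold of C5 along the way? Before the step Co4-H4 is 1.48 Å, at the saddle point 1.49 Å, after the step 1.80 Å, and Co4-C5 runs from 2.17 Å through 2.10 Å at the transition state to 2.23 Å. What happens to the new bond and to the alkene carbons? C5-H4 passes from 1.63 Å in the transition structure to 1.15 Å after the step, and before the step C3-C5 is 1.36 Å, at the transition state 1.40 Å, after the step 1.50 Å. What of the bond that remains to the alkyl carbon? Co4-C3 goes from 2.03 Å at the transition state to 1.92 Å after the step. What shape do Co4, C3, C5 and H4 take at the saddle point? The angle C3-Co4-H4 measures 90° at the saddle point, and at the saddle point the angle Co4-H4-C5 comes to 84°.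

What does the passage cost in each direction? Energies are gas-phase electronic energy, counted from the starting form. The forward path takes a climb of 2.7 kcal/mol to the saddle point, and the product faces a barrier that comes to 8.2 kcal/mol for the way back. The path was followed from a single starting conformer. Where does the end lie against the start? The end lies 5.5 kcal/mol below the start. In one direction, forward or back, the barrier is near the method's error. The electronic energies contain no zero-point energy, and a hydrogen moves in this step.

What lies outside the path followed here? Forms with the ligands rearranged were not computed, and no other reactive group of the molecule was tried. The remaining steps of the cycle were not calculated. The drawing fixed which carbon ends on cobalt, and the calculation did not choose it.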